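Look at the labels in `CO[c:3]1o[cH:2][cH:6][cH:4]1.CCOC(=O)C[CH:1]=[O:8]>>CCOC(=O)C[C@@H:1]1[C@@:3]2(OC)O[C@H:2]([CH:6]=[CH:4]2)[O:8]1` and tell me: which bonds have to be made, and which broken? Two bonds are made, C3-C1 and C2-O8. No bond breaks outright in the drawing. Instead, C1-O8 drops to a single bond, C3-C4 and C6-C2 drop to single bonds, and C4-C6 rises to a double bond. Where does that leave the atoms? C3 carries the methoxy group and C2 its hydrogen, and the ring oxygen stays bonded to both of them. C1 is the aldehyde carbon, and it keeps its chain with the ester group. The step drawn here, read from left to right, is a hetero-Diels-Alder reaction of a diene with a heterodienophile.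

The saddle point, where the reacting atoms form a ring of six atoms and the shape is endo, was optimised at B3LYP-D3(BJ)/def2-SVP, and the minima on both sides were optimised at that level too. Every other level you meet today is a single point on those geometries. So what is open? How high is the barrier at the geometry's own level? What does each of the other levels do to that number? And what do the two sides of the reaction give?

Here is the convention for what comes next: the level is B3LYP-D3(BJ)/def2-SVP in the gas phase, the energies are given in electronic energy and a barrier is counted from the separated molecules, unless something else is named.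

Start with the level that keeps the functional of the geometry and takes another basis set: with B3LYP-D3(BJ)/def2-SVP as the reference, B3LYP-D3(BJ)/6-31G(d)//B3LYP-D3(BJ)/def2-SVP gives a barrier, counted from the separated molecules, that is 1.3 kcal/mol lower, in electronic energy in the gas phase. Now take a different functional on that basis set: with B3LYP-D3(BJ)/def2-SVP as the reference, M06-2X/6-31G(d)//B3LYP-D3(BJ)/def2-SVP moves the barrier, counted from the separated molecules, by no more than 0.6 kcal/mol, in electronic energy in the gas phase: the two values count as about the same. Keep that functional and take another basis set: with B3LYP-D3(BJ)/def2-SVP as the reference, M06-2X/def2-TZVP//B3LYP-D3(BJ)/def2-SVP gives a barrier, counted from the separated molecules, that is 5.8 kcal/mol higher, in electronic energy in the gas phase. That basis set also serves a third functional: with B3LYP-D3(BJ)/def2-SVP as the reference, PBE0-D3(BJ)/def2-TZVP//B3LYP-D3(BJ)/def2-SVP gives a barrier, counted from the separated molecules, that is 1.9 kcal/mol higher, in electronic energy in the gas phase. The last level brings a fourth functional and a basis set of its own: with B3LYP-D3(BJ)/def2-SVP as the reference, ωB97X-D/6-311+G(d,p)//B3LYP-D3(BJ)/def2-SVP gives a barrier, counted from the separated molecules, that is 5.0 kcal/mol higher, in electronic energy in the gas phase.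

And the barriers themselves, taken in that same order? In the calculation, the barrier in electronic energy above the separated molecules in the gas phase, always with the saddle point and the minima on both sides as optimised at B3LYP-D3(BJ)/def2-SVP, comes to 17.3 kcal/mol at B3LYP-D3(BJ)/def2-SVP, 16.0 kcal/mol at B3LYP-D3(BJ)/6-31G(d), 17.9 kcal/mol at M06-2X/6-31G(d), 23.1 kcal/mol at M06-2X/def2-TZVP, 19.2 kcal/mol at PBE0-D3(BJ)/def2-TZVP and 22.3 kcal/mol at ωB97X-D/6-311+G(d,p).

Now the two ends of the path, with the levels in the same order once more. You begin with a reaction energy of -0.4 kcal/mol between the separate, relaxed molecules of the two sides, in electronic energy at B3LYP-D3(BJ)/def2-SVP in the gas phase, and beside it stands a reaction energy of -2.6 kcal/mol between the separate, relaxed molecules of the two sides, in electronic energy at B3LYP-D3(BJ)/6-31G(d)//B3LYP-D3(BJ)/def2-SVP in the gas phase. Next come a reaction energy of -6.8 kcal/mol between the separate, relaxed molecules of the two sides, in electronic energy at M06-2X/6-31G(d)//B3LYP-D3(BJ)/def2-SVP in the gas phase and a reaction energy of -0.5 kcal/mol between the separate, relaxed molecules of the two sides, in electronic energy at M06-2X/def2-TZVP//B3LYP-D3(BJ)/def2-SVP in the gas phase. The list closes with a reaction energy of -2.4 kcal/mol between the separate, relaxed molecules of the two sides, in electronic energy at PBE0-D3(BJ)/def2-TZVP//B3LYP-D3(BJ)/def2-SVP in the gas phase and a reaction energy of -0.5 kcal/mol between the separate, relaxed molecules of the two sides, in electronic energy at ωB97X-D/6-311+G(d,p)//B3LYP-D3(BJ)/def2-SVP in the gas phase.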